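`[H]/N=C1\O[C@@H](C)[O:5][CH2:4]1`

Let me take stock of the bonds. C4-H4a breaks. C4-H4b breaks. H4a-H4b forms. I write the step out to keep the labels straight: `[H]/N=C1\O[C@@H](C)[O:5][CH2:4]1>>[H]/N=C1\O[C@@H](C)[O+:5]=[C-:4]1.[H][H]`.

I start from the reactant, `[H]/N=C1\O[C@@H](C)[O:5][CH2:4]1`. It is a five-membered ring. C4 is a ring carbon and carries two hydrogens, H4a and H4b. One ring neighbour of C4 is O5. The other neighbour is the carbon that bears the imine nitrogen. Beyond O5 comes the carbon with the methyl group, then a second ring oxygen, which links back to the imine carbon.

Both departing hydrogens sit on the same carbon. They leave as one molecule, `[H][H]`. What stays is `[H]/N=C1\O[C@@H](C)[O+:5]=[C-:4]1`. In that drawing C4 has no hydrogen and a formal negative charge. O5 has a formal positive charge. O5-C4 rises to a double bond. The five-membered ring itself stays closed.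

Now the saddle point. The reacting atoms are C4, H4a and H4b. At the saddle point they form a ring of three atoms. The saddle point and the minima on both sides were optimised at B3LYP-D3(BJ)/def2-SVP. Every further level is a single point on those geometries.

I need a convention before any energy. Here energies are given in electronic energy at B3LYP-D3(BJ)/def2-SVP in the gas phase, unless something else is named, and a barrier is counted from the minimum at the reactant end of the path.

My questions are these. How high is the barrier at the level of the geometries? What does the same functional give when the dispersion term is left out? What does the second functional with its own basis set give? By how much does the number move each time?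

Barriers come next. The calculation gives a barrier of 87.5 kcal/mol in electronic energy above the minimum at the reactant end of the path at B3LYP-D3(BJ)/def2-SVP in the gas phase. For the same functional minus the dispersion term, the calculation gives a barrier of 88.1 kcal/mol in electronic energy above the minimum at the reactant end of the path at B3LYP/def2-SVP//B3LYP-D3(BJ)/def2-SVP in the gas phase. For the second functional, the calculation gives a barrier of 94.2 kcal/mol in electronic energy above the minimum at the reactant end of the path at M06-2X/def2-TZVP//B3LYP-D3(BJ)/def2-SVP in the gas phase.

Now the reaction energies, in the same order of levels. The calculation gives a reaction energy of 78.0 kcal/mol in electronic energy between the minima at the two ends of the path at B3LYP-D3(BJ)/def2-SVP in the gas phase. Next comes a reaction energy of 77.7 kcal/mol in electronic energy between the minima at the two ends of the path at B3LYP/def2-SVP//B3LYP-D3(BJ)/def2-SVP in the gas phase. Then comes a reaction energy of 78.9 kcal/mol in electronic energy between the minima at the two ends of the path at M06-2X/def2-TZVP//B3LYP-D3(BJ)/def2-SVP in the gas phase.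

Now the shifts of the barrier. As for the dispersion term, at B3LYP-D3(BJ)/def2-SVP, in electronic energy, the D3(BJ) dispersion term moves the barrier, counted from the minimum at the reactant end of the path, by 0.7 kcal/mol, which counts as about the same. As for the second functional, going from B3LYP-D3(BJ)/def2-SVP to M06-2X/def2-TZVP//B3LYP-D3(BJ)/def2-SVP, in electronic energy in the gas phase, raises the barrier, counted from the minimum at the reactant end of the path, by 6.8 kcal/mol.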